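Let us see what sits where on the board: `C[C@:5]1([CH:2]=O)[CH:8]=[CH:1][CH:9]=[C:6]1c1ccc(Cl)cc1>>C[C:5]1=[CH:8][CH:1]=[CH:9][C@@:6]1(c1ccc(Cl)cc1)[CH:2]=O`. On the left, the ring carbon C5 carries a methyl group and a formyl group, whose carbon is C2, and its neighbour C6 carries the chlorophenyl group. On the right, C6 carries both the chlorophenyl group and the formyl group, and C5 keeps the methyl group. Both sides hold a five-membered carbon ring. C2-C6 forms, and C2-C5 breaks. In the ring, C5-C8 rises to a double bond, C9-C1 rises to a double bond, C6-C9 drops to a single bond and C1-C8 drops to a single bond. The step drawn here, read from left to right, is a [1,5]-sigmatropic shift of an acyl group around a cyclopentadiene ring.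

What should that cost? The forecaster reasoned that an acyl shift should be much easier than the shift of a plain alkyl group. It argued that the carbonyl carbon would be electron-poor and that its pi orbital would stabilise the pericyclic transition state. It expected a barrier below those of methyl walks and close to that of a hydrogen shift. For the two ends, the forecaster reasoned that the aryl group would lose its conjugation with the ring diene on a saturated C6. It expected the methyl group on the unsaturated C5 to give back a smaller stabilisation. It concluded that the step should run uphill and that the formyl group should prefer to stay on C5.

One convention first: what follows is electronic energy at ωB97M-V/def2-TZVP on geometries from B3LYP-D3(BJ)/def2-SVP in the gas phase wherever nothing else is named, with each barrier counted from the reactant at its lowest located minimum. For the climb to the saddle point, the calculation gives a barrier in electronic energy above the reactant at its lowest located minimum at ωB97M-V/def2-TZVP//B3LYP-D3(BJ)/def2-SVP in the gas phase that comes to 17.0 kcal/mol. On the height of that climb, the blind forecast of 22.0 kcal/mol for the barrier in electronic energy above the reactant at its lowest located minimum at ωB97M-V/def2-TZVP//B3LYP-D3(BJ)/def2-SVP in the gas phase came out 5.0 kcal/mol too high.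

From where do we count? We can also start at the minimum at the reactant end of the path, and there we have a barrier in electronic energy above the minimum at the reactant end of the path at ωB97M-V/def2-TZVP//B3LYP-D3(BJ)/def2-SVP in the gas phase that comes to 17.0 kcal/mol.

Now we walk along the levels of theory, and on the geometries optimised at B3LYP-D3(BJ)/def2-SVP, the saddle point's and those of the minima on both sides, the barrier in electronic energy above the reactant at its lowest located minimum in the gas phase comes to 17.0 kcal/mol at B3LYP-D3(BJ)/def2-SVP, 17.1 kcal/mol at B3LYP/6-31G(d), 15.8 kcal/mol at M06-2X/def2-TZVP, 17.7 kcal/mol at ωB97X-D/6-311+G(d,p) and 17.0 kcal/mol at ωB97M-V/def2-TZVP. We can hold each of these against the level of the geometries. In the first comparison, going from B3LYP-D3(BJ)/def2-SVP to B3LYP/6-31G(d)//B3LYP-D3(BJ)/def2-SVP, in electronic energy in the gas phase, moves the barrier, counted from the reactant at its lowest located minimum, by 0.1 kcal/mol, which counts as about the same. In the second, going from B3LYP-D3(BJ)/def2-SVP to M06-2X/def2-TZVP//B3LYP-D3(BJ)/def2-SVP, in electronic energy in the gas phase, lowers the barrier, counted from the reactant at its lowest located minimum, by 1.2 kcal/mol. In the third, going from B3LYP-D3(BJ)/def2-SVP to ωB97X-D/6-311+G(d,p)//B3LYP-D3(BJ)/def2-SVP, in electronic energy in the gas phase, moves the barrier, counted from the reactant at its lowest located minimum, by 0.6 kcal/mol, which counts as about the same.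

The last thing we vary is the medium around the molecule. Going from the gas phase to a conductor-like polarizable continuum model of toluene at B3LYP-D3(BJ)/def2-SVP, in electronic energy, moves the barrier, counted from the reactant at its lowest located minimum, by 0.4 kcal/mol, which counts as about the same, and going from the gas phase to the SMD (solvation model based on density) continuum model of toluene at B3LYP-D3(BJ)/def2-SVP, in electronic energy, moves the barrier, counted from the reactant at its lowest located minimum, by 0.5 kcal/mol, which counts as about the same. We then swap the surroundings for a second medium: going from the gas phase to a conductor-like polarizable continuum model of acetonitrile at B3LYP-D3(BJ)/def2-SVP, in electronic energy, moves the barrier, counted from the reactant at its lowest located minimum, by 0.7 kcal/mol, which counts as about the same, and going from the gas phase to the SMD (solvation model based on density) continuum model of acetonitrile at B3LYP-D3(BJ)/def2-SVP, in electronic energy, moves the barrier, counted from the reactant at its lowest located minimum, by 0.8 kcal/mol, which counts as about the same.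

Where does the step lead? The path ends with a 3.6 kcal/mol reaction energy in electronic energy between the minima at the two ends of the path at ωB97M-V/def2-TZVP//B3LYP-D3(BJ)/def2-SVP in the gas phase. The geometry's own level gives a 4.9 kcal/mol reaction energy in electronic energy between the minima at the two ends of the path at B3LYP-D3(BJ)/def2-SVP in the gas phase. The two sides show a 3.6 kcal/mol reaction energy in electronic energy between the separate, relaxed molecules of the two sides at ωB97M-V/def2-TZVP//B3LYP-D3(BJ)/def2-SVP in the gas phase. The blind forecast of 3.0 kcal/mol for the reaction energy in electronic energy between the separate, relaxed molecules of the two sides at ωB97M-V/def2-TZVP//B3LYP-D3(BJ)/def2-SVP in the gas phase came out 0.6 kcal/mol too low, which counts as a hit.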